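Look at this drawing with me: `CSc1ccc([N:7]=[N+:4]=[N-:9])cc1.N#C[C:2](C#N)=[CH2:5]>>CSc1ccc([N:7]2[N:4]=[N:9][C:2](C#N)(C#N)[CH2:5]2)cc1`. What sits on or next to the reacting atoms? At one end of the azide chain, N7 carries a benzene ring, and in the para position of that ring you find a methylsulfanyl group. At the other end stands N9, whose only neighbour is N4. In the alkene, C2 bears two cyano groups, and C5 is a methylene end with its two hydrogens. As drawn, from left to right, this step is a 1,3-dipolar cycloaddition of an azide to an alkene.

Now take each side in turn. What do you have on the left? Two separate molecules. One is the azide `CSc1ccc([N:7]=[N+:4]=[N-:9])cc1`, an open chain of three nitrogens, N7, N4 and N9, drawn with a formal plus charge on N4 and a formal minus charge on N9. The other is the alkene `[CH2:5]=[C:2](C#N)C#N`, with a double bond between C2 and C5.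

And on the right? One molecule, `CSc1ccc([N:7]2[CH2:5][C:2](C#N)(C#N)[N:9]=[N:4]2)cc1`, with no formal charges drawn. It contains a new five-membered ring. Which bonds are new? Two bonds form: N7-C5 and N9-C2. You can see the pairing: the nitrogen with the benzene ring meets the methylene carbon, and the end nitrogen meets the carbon with the cyano groups. Which bonds are gone? As drawn, none breaks, and no atom leaves its partner. C5-C2 drops to a single bond, and so does N7-N4. Read the ring once: N7, N4, N9, C2, C5, and back to N7, with a double bond between N4 and N9.

Electronic energies in the gas phase are used throughout; by reaction energy is meant the difference between the separate, relaxed molecules of the two sides; both levels are run on one set of geometries, from B3LYP-D3(BJ)/def2-SVP. From M06-2X/def2-TZVP to ωB97M-V/def2-TZVP this step's reaction energy goes from -17.0 kcal/mol to -20.7 kcal/mol: the reaction energy shifts by -3.7 kcal/mol. Among the 636 steps counted for this class, the shift has its median at -3.4 kcal/mol; -4.0 kcal/mol to -2.8 kcal/mol holds eight of ten; this step, one of those counted, lies inside that span. For a further step of this class, the class's rule gives its reaction energy at ωB97M-V/def2-TZVP as the one at M06-2X/def2-TZVP less 3.4 kcal/mol; the margin is 0.6 kcal/mol, that span's farthest reach from its median; such a margin covers the move from one level to the other and says nothing of the error left at the second. Applied to this step, the rule turns -17.0 kcal/mol into -20.4 kcal/mol (less 3.4 kcal/mol); the calculation at ωB97M-V/def2-TZVP has -20.7 kcal/mol; 0.3 kcal/mol apart, inside the margin.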